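I begin with the forecaster's view. It had the structures, the bonds that change, the level, the medium and the question. It had no number from the calculation. I take the same starting point.

The step as drawn: `O=C1CC[N+:4](=[CH2:7])[N-:2]1.C[C:9](C=O)=[CH2:3]>>C[C@:9]1(C=O)[CH2:7][N:4]2CCC(=O)[N:2]2[CH2:3]1`. As drawn, from left to right, this step is a 1,3-dipolar cycloaddition of an azomethine imine to an alkene. Partner A is `[CH2:7]=[N+:4]1CCC(=O)[N-:2]1`, which bears N2, N4 and C7, and partner B is `[CH2:3]=[C:9](C)C=O`, which bears C3 and C9.

I read the structures now. N2 bears the formal negative charge. N4 bears the formal positive charge. C7 is a methylene end joined to N4 by a double bond. C9 carries a methyl group and a formyl group. C3 is a methylene end joined to C9 by a double bond. Two bonds form: C7-C9 and N2-C3. C7-N4 drops to a single bond. C9-C3 drops to a single bond. The product holds two five-membered rings that share a nitrogen-nitrogen bond.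

Now the forecaster's reasoning. The forecaster reasoned that N2 would be the nucleophilic end of partner A. It reasoned that C3 would be the electrophilic carbon conjugated to the formyl group. So N2-C3 should run ahead and should be clearly the shorter of the two new bonds. It reasoned that C7-C9 would stay long and only loosely formed. The forecaster thought that bond would have the weaker electronic drive, at a carbon becoming quaternary. It expected the barrier to reflect a fairly stabilized cyclic partner A, an aldehyde-activated partner B and the absence of a catalyst. The forecaster guessed a value for the barrier and a length for each new bond. The forecaster thought the transition state would be early because one bond would still be far from formed, and because little distortion would be needed.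

I turn to the calculation. Unless the sentence names something else, read every energy as electronic energy at ωB97M-V/def2-TZVP on geometries from B3LYP-D3(BJ)/def2-SVP in the gas phase and every barrier as measured from the separated molecules. How high is the climb? The calculation gives a 6.2 kcal/mol barrier above the separated molecules, in electronic energy at ωB97M-V/def2-TZVP//B3LYP-D3(BJ)/def2-SVP in the gas phase. The blind forecast of 13.0 kcal/mol for the barrier in electronic energy above the separated molecules at ωB97M-V/def2-TZVP//B3LYP-D3(BJ)/def2-SVP in the gas phase was 6.8 kcal/mol too high.

Next comes the geometry. The optimised structure has C7-C9 measuring 2.44 Å at the transition state. The forecast of 2.55 Å for C7-C9 was 0.11 Å too long, which counts as a hit. The other new bond is next. The same structure has N2-C3 measuring 1.93 Å. The forecast of 2.10 Å for N2-C3 was 0.17 Å too long.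

Where do these two bonds finish? The path ends with C7-C9 measuring 1.56 Å at the product end of the path and N2-C3 measuring 1.44 Å. The step as a whole comes to a -40.4 kcal/mol reaction energy between the separate, relaxed molecules of the two sides, in electronic energy at ωB97M-V/def2-TZVP//B3LYP-D3(BJ)/def2-SVP in the gas phase.

What does reaching the saddle point cost each partner? One cost is 8.0 kcal/mol of electronic energy to distort partner A into its transition-state shape at B3LYP-D3(BJ)/def2-SVP in the gas phase. The other is 14.3 kcal/mol of electronic energy to distort partner B into its transition-state shape at B3LYP-D3(BJ)/def2-SVP in the gas phase. Set against these stands an electronic interaction energy of -21.0 kcal/mol between the two distorted partners at the transition state at B3LYP-D3(BJ)/def2-SVP in the gas phase.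

Now I need bonds and charges. Here the bond orders are of Wiberg's kind, in the IAO basis and the charges are IAO charges, at B3LYP-D3(BJ)/def2-SVP. Which way does charge move? Partner A has given up 0.18 e of charge at the transition state, and partner B has taken up 0.18 e of charge at the transition state. The frontier orbitals come next. The gap from the HOMO of partner B to the LUMO of partner A at B3LYP-D3(BJ)/def2-SVP, 5.4 eV, is larger than the gap from the HOMO of partner A to the LUMO of partner B at B3LYP-D3(BJ)/def2-SVP, 4.4 eV.

I look at the bonds themselves. The saddle point shows a bond order of 0.23 for C7-C9 at the transition state and a bond order of 0.50 for N2-C3. The two bonds drawn double in the reactants stand at a bond order of 1.46 for C7-N4 and a bond order of 1.35 for C9-C3.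

What is the sequence? The path runs in one stage. Along the path N2-C3 changes before C7-C9. How much of the change is done at the saddle point? C7-C9 has covered 24% of the way to its product bond order at the transition state. N2-C3 has covered 49% of the way to its product bond order. On average the two forming bonds stand at 36% of their change in bond order. The blind forecast that the transition state would be early holds: the transition state is early.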